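The forecaster could see the two drawn reactants, `C[CH3:7]` and `C[C:6](=[C:4]=N)[N:9]=[CH2:3]`, the single product `[H]/N=[C:4](/[C:6](C)=[N:9]\[CH3:3])[CH2:7]C`, and the bonds that change. No energy, no distance and no bond order from the calculation was available to it. What the drawings themselves show can be said briefly. C7-C4 forms and C3-H7 forms, while C7-H7 breaks. C3-N9 drops to a single bond, C6-N9 rises to a double bond, and C4-C6 drops to a single bond. The reacting atoms H7, C7, C4, C6, N9 and C3 make up a ring of six at the transition state.

The forecaster reasoned that the hydrocarbon partner offers a strong and unpolarised bond at C7 with nothing nearby to weaken it. It reasoned that C4 should accept a new carbon-carbon bond readily, and that the nitrogen N9 should help polarise the receiving end at C3. The forecaster judged that these features could only partly make up for the inert bond to hydrogen, so it expected a high barrier. On geometry, the forecaster argued that the hydrogen should already be shifted toward C3 at the saddle point, while it expected the carbon-carbon contact to remain long. The forecaster pictured the overall position of the transition state as central. It guessed one value for the forming C7-C4 distance and one for the stretched C7-H7 distance.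

The geometry comes before the energies. At the saddle point the calculation gives 2.44 Å for C7-C4 and 1.29 Å for C3-H7 and 1.49 Å for C7-H7 at the transition state. For the two bonds to the migrating hydrogen, C7-H7 at the transition state, 1.49 Å, is longer than C3-H7, 1.29 Å. How much bonding these distances carry needs a definition: bond orders are Wiberg bond orders in the IAO basis and charges are IAO charges, at B3LYP-D3(BJ)/def2-SVP on the data set's geometries. On that scale the calculation gives a C7-C4 bond order of 0.31 at the transition state, a C3-H7 bond order of 0.55 and a C7-H7 bond order of 0.38. Expressed as shares of each bond's change, C7-C4 has made 31% of its change in bond order, and C3-H7 has made 58% of its change in bond order. For the breaking bond, C7-H7 has made 61% of its change in bond order. Comparing the hydrogen transfer with the carbon-carbon contact: at the transition state, C7-C4 is less advanced than C3-H7. Within the hydrogen transfer itself, C7-H7 and C3-H7 are about equally far along at the transition state. Averaged over the ring's three sigma changes, the three forming and breaking bonds have made 50% of their change in bond order on average at the transition state, and the calculation assigns a synchronicity of 0.81 at the transition state. The three bonds of the unsaturated backbone have shifted as well: the calculation gives a C3-N9 bond order of 1.29 at the transition state, a C6-N9 bond order of 1.47 and a C4-C6 bond order of 1.33.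

The question of height needs a convention: unless something else is named, an energy here is an electronic energy at B3LYP-D3/TZVP in the gas phase, and a barrier is counted from the separate reactants, each as the data set optimised it on its own. The energies are the RGD1 data set's own, at B3LYP-D3/TZVP; the set assigned the saddle point to this reaction with a trained classifier and reports no path followed from it at a DFT level; bond orders and charges are ours, at B3LYP-D3(BJ)/def2-SVP on the data set's geometries. What is shown, then, is a saddle point with its two sides as that assignment has them. For the forward direction the calculation gives a 52.1 kcal/mol barrier in electronic energy at B3LYP-D3/TZVP in the gas phase (above the separate reactants, each as the data set optimised it on its own). Between the two sides it gives a reaction energy of -27.5 kcal/mol in electronic energy at B3LYP-D3/TZVP in the gas phase (between the molecules of the two sides, each as the data set optimised it on its own). For the way back the calculation gives a reverse barrier of 79.6 kcal/mol in electronic energy at B3LYP-D3/TZVP in the gas phase (above the product as the data set optimised it on its own).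

The guesses can now be taken one at a time. On the height: the blind forecast of 42.0 kcal/mol for the barrier in electronic energy at B3LYP-D3/TZVP in the gas phase (above the separate reactants, each as the data set optimised it on its own) came out 10.1 kcal/mol too low. On the forming carbon-carbon bond: the blind forecast of 2.20 Å for C7-C4 at the transition state came out 0.24 Å too short. On the breaking bond to hydrogen: the forecast of 1.35 Å for C7-H7 came out 0.14 Å too short, which counts as a hit. On the position of the saddle point: the blind forecast that the transition state would be central holds: this is a central transition state.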